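`C[C:8](=O)[O:4][CH2:3][O:1]O`

Ring of atoms where the bonds change, at the saddle point: four of them, C8, O4, C3 and O1, in the reaction drawn as `C[C:8](=O)[O:4][CH2:3][O:1]O>>[O:4]=[CH2:3].C[C:8](=O)[O:1]O`. The steps of one class all share one pattern of changing bonds between the same elements; in this step a carbon-oxygen bond forms, two carbon-oxygen bonds break and a carbon-oxygen single bond becomes a double bond; the members are steps that start from one molecule, taken from two public data sets and computed anew. In the steps of one class the same bonds change and the same ones share an atom; the members have at most 10 non-hydrogen atoms. Reading the reactant `C[C:8](=O)[O:4][CH2:3][O:1]O` from the left: a methyl group on C8, the carbonyl carbon of an acetate ester, which also bears its carbonyl oxygen and the ester oxygen O4. O4 links C8 to C3, a methylene carbon with two hydrogens. C3 carries O1 as its second oxygen, and O1 is the inner oxygen of a hydroperoxide group. The name to use for the whole molecule is acetoxymethyl hydroperoxide. Worth keeping straight: C8 and O1 are unbonded as drawn, three bonds apart along the chain through O4 and C3. Every atom is neutral as drawn. Now the changes. C8-O1 forms. C8-O4 breaks. C3-O1 breaks. C3-O4 rises to a double bond. New in the products: formaldehyde `[CH2:3]=[O:4]`, whose carbon C3 bears two hydrogens and the carbonyl oxygen O4, and peracetic acid `C[C:8](=O)[O:1]O`, where C8 bears O1 in place of O4. In this class one molecule passes through the saddle point; its barriers here are measured from the minimum at the reactant end of the path, at B3LYP-D3(BJ)/def2-SVP, gas phase, on that level's own geometries and harmonic frequencies. The energy that vibrations keep at absolute zero, the zero-point energy, differs between starting point and saddle point: that difference is added to the electronic barrier. -2.8 kcal/mol: that is the correction of this step, whose barrier is 54.6 kcal/mol in electronic energy and 51.8 kcal/mol with zero-point energy. -2.7 kcal/mol is the median correction over 110 of the class's steps, and -3.4 kcal/mol to -1.6 kcal/mol holds four in five of them; the step told here lies inside that range. The rule to carry over: electronic barrier less 2.7 kcal/mol gives the barrier with zero-point energy, within 1.1 kcal/mol for at least four in five counted steps. 54.6 kcal/mol less 2.7 kcal/mol leaves 51.9 kcal/mol; computed: 51.8 kcal/mol; the gap, 0.1 kcal/mol, lies inside the margin.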